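At the reactant end of the path stand two separate molecules, and the bonds are those of the drawing. One is the diazo compound `CC(=O)[CH:5]=[N+:1]=[N-:7]`: C5 carries a hydrogen and an acetyl group and is doubly bonded to N1, and N1 is joined to the terminal nitrogen N7, with a formal positive charge on N1 and a formal negative charge on N7. The other is the alkene `C[C:3](C)=[CH:8]C1CC1`, whose double bond C8-C3 joins C3, bearing two methyl groups, to C8, bearing a hydrogen and a cyclopropyl ring. The step as a whole is `CC(=O)[CH:5]=[N+:1]=[N-:7].C[C:3](C)=[CH:8]C1CC1>>CC(=O)[C@H:5]1[N:1]=[N:7][C:3](C)(C)[C@H:8]1C1CC1`.

The step drawn here, read from left to right, is a 1,3-dipolar cycloaddition of a diazo compound to an alkene.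

Read from the drawing, two bonds form, C5-C8 and N7-C3. These two new bonds tie the chain of C5, N1 and N7 to the pair C8 and C3, and a ring of five atoms closes. C5-N1 drops to a single bond, and C8-C3 drops to a single bond. In the drawn ring, N1 and N7 stand joined by a double bond, and neither nitrogen carries a formal charge. The acetyl group stays on C5, the two methyl groups on C3 and the cyclopropyl ring on C8.

What the drawing leaves open is the energy of this change and the place of its transition state along the path. For what the calculation adds, two conventions apply. The level is B3LYP-D3(BJ)/def2-SVP in the gas phase, the energies are given in electronic energy and a barrier is counted from the complex of the two partners, unless something else is named. Bond orders are Wiberg bond orders in the IAO basis and charges are IAO charges.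

The atoms to look at along the path are C5 with C8 and N7 with C3: 4% of the way along the stretch of the path in which the bonds change, the electronic energy at B3LYP-D3(BJ)/def2-SVP in the gas phase lies 14.4 kcal/mol above the complex of the two partners; C5-C8 measures 2.64 Å (bond order 0.06), N7-C3 measures 2.50 Å (0.06).

Where does the transition state lie? 40% of the stretch of the path in which the bonds change lies before the transition state. And how far have the bond orders moved there? The two forming bonds have made 36% of their change in bond order at the transition state, on average: by that measure (under 40% early, over 60% late) it is early; where it lies on the way, in per cent of the stretch, is another measure. How high does that saddle point stand? The calculation gives a barrier that comes to 24.0 kcal/mol in electronic energy above the complex of the two partners at B3LYP-D3(BJ)/def2-SVP in the gas phase. Beside it stands a barrier that comes to 26.8 kcal/mol in electronic energy above the complex of the two partners at ωB97M-V/def2-TZVP//B3LYP-D3(BJ)/def2-SVP in the gas phase. Along the path the bonds change in one stage.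

The same two pairs, C5 with C8 and N7 with C3, are the atoms to look at again: 48% of the way along the stretch of the path in which the bonds change, the electronic energy at B3LYP-D3(BJ)/def2-SVP in the gas phase lies 23.2 kcal/mol above the complex of the two partners; C5-C8 measures 2.20 Å (bond order 0.44), N7-C3 measures 2.08 Å (0.44). At 48% of that stretch the path is not yet at its end: the energy there lies 40.2 kcal/mol above the minimum at the product end of the path. The step carries a reaction energy of -17.0 kcal/mol in electronic energy between the minima at the two ends of the path at B3LYP-D3(BJ)/def2-SVP in the gas phase. B3LYP-D3(BJ)/def2-SVP puts this step's reaction energy too high: on the same geometries ωB97M-V/def2-TZVP gives -26.5 kcal/mol.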